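The ring of `C[c:7]1[n:10][n:9][cH:3][n:11][n:6]1` carries a methyl group on C7 and a hydrogen on C3, and both carbons stand between two ring nitrogens. The alkene `[CH2:1]=[CH:5]CC#N` ends in a methylene at C1, and its other alkene carbon C5 bears a cyanomethyl group. The step as drawn is `C[c:7]1[n:10][n:9][cH:3][n:11][n:6]1.N#CC[CH:5]=[CH2:1]>>C[C@:7]12[N:10]=[N:9][C@H:3]([N:11]=[N:6]1)[CH2:1][C@@H:5]2CC#N`.

The step drawn here, read from left to right, is a Diels-Alder reaction of an azine with an alkene.

Two new bonds form, C7-C5 and C3-C1. C5-C1 drops to a single bond. In the drawn product, N6-N11 and N10-N9 are double bonds.

The forecaster reasoned that the cyano group would dull the alkene as a donor toward the ring. The height of the barrier should follow from that dulling. The forecaster reasoned that a ring carbon with only a hydrogen would be the more exposed end, and that the terminal methylene C1 would be the better nucleophilic partner for it. C3-C1 should therefore run ahead of C7-C5 along the path. The forecaster thought the methyl group and the cyanomethyl branch would push against each other at C7-C5. The forecaster pictured a single stage through one transition state with both bonds partly made there. Moderate bond orders at the saddle point should place that transition state centrally.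

Now the path itself. What follows is electronic energy at B3LYP-D3(BJ)/def2-SVP in the gas phase wherever nothing else is named, with each barrier counted from the complex of the two partners. By bond order is meant the Wiberg bond order in the IAO basis.

Look at the distances C7-C5 and C3-C1. 1% into the stretch of the path in which the bonds change, the electronic energy at B3LYP-D3(BJ)/def2-SVP in the gas phase stands at 7.2 kcal/mol above the complex of the two partners; C7-C5 is 2.70 Å long (bond order 0.05), C3-C1 is 2.63 Å long (0.06).

Where does the transition state lie? The transition state lies at 52% of the stretch of the path in which the bonds change. For its position in terms of the forming bonds, the blind forecast that the transition state would be central does not hold: the two forming bonds have made 39% of their change in bond order at the transition state, on average: by that measure (under 40% early, over 60% late) it is early; where it lies on the way, in per cent of the stretch, is another measure.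

How high is the saddle point? The calculation gives a 19.4 kcal/mol barrier in electronic energy above the complex of the two partners at ωB97M-V/def2-TZVP//B3LYP-D3(BJ)/def2-SVP in the gas phase. The computed profile along the path shows a 17.1 kcal/mol barrier in electronic energy above the complex of the two partners at B3LYP-D3(BJ)/def2-SVP in the gas phase. The blind forecast of 20.0 kcal/mol for the barrier in electronic energy above the complex of the two partners at B3LYP-D3(BJ)/def2-SVP in the gas phase came out 2.9 kcal/mol too high.

And the sequence of the two new bonds? C7-C5 reaches half of its change at 63% of the stretch of the path in which the bonds change, and C3-C1 reaches half of its change at 58% of that stretch. The blind forecast that C3-C1 would change before C7-C5 along the path stays open: the calculation does not settle it.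

What of the shape of the profile? The forecast that the path would run in one stage holds: the path runs in one stage.

Look again at C7-C5 and C3-C1. 73% into the stretch of the path in which the bonds change, the electronic energy at B3LYP-D3(BJ)/def2-SVP in the gas phase stands at 10.4 kcal/mol above the complex of the two partners; C7-C5 is 2.04 Å long (bond order 0.59), C3-C1 is 1.84 Å long (0.70).

At 73% of that stretch the path is not yet at its end: the energy there lies 26.8 kcal/mol above the minimum at the product end of the path. The calculation finds a reaction energy in electronic energy between the minima at the two ends of the path at B3LYP-D3(BJ)/def2-SVP in the gas phase that comes to -16.4 kcal/mol.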